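`[F-:2].Fc1ccc([CH2:5][Br:3])cc1`

One anion, one benzylic bromide. On seeing them the forecaster thought of a backside displacement at C5. It pictured the two halogens on one axis through the carbon. I write down what is drawn before I go on. The reaction is `[F-:2].Fc1ccc([CH2:5][Br:3])cc1>>Fc1ccc([CH2:5][F:2])cc1.[Br-:3]`. F2 is a free anion at the start. C5 is a methylene carbon that bears Br3 and is joined to the ring. The ring carries a second fluorine opposite to that carbon, and this one stays where it is. F2-C5 forms. C5-Br3 breaks. Names next: partner A is `[F-:2]`, which bears F2, and partner B is `Fc1ccc([CH2:5][Br:3])cc1`, which bears Br3 and C5.

Now the forecaster's chain of thought. The forecaster reasoned that the ring next to C5 would stabilise the carbon at the transition state, so the barrier should sit below that of a plain primary carbon. The far fluorine was expected to matter hardly at all. The forecaster judged the anion a hard and strongly basic nucleophile, and it thought of bromide as a good leaving group. The forecaster argued that trading the bond to bromine for a bond to fluorine would release much energy, so the transition state should come early. The bond to bromine was therefore expected to be stretched only somewhat. The new bond to fluorine was expected to be still clearly longer than its final length. The forecaster assumed that the continuum would damp the anion, and it thought the benzylic carbon would ease the attack. Weighing these two against each other, the forecaster concluded on a value for the barrier.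

I turn to the calculation, geometry first. What does the incoming bond look like at the saddle point? The optimised structure has an F2-C5 distance of 2.20 Å at the transition state. The same bond ends as an F2-C5 distance of 1.43 Å at the product end of the path. On this length: the blind forecast of 2.02 Å for F2-C5 at the transition state is 0.18 Å shorter than the calculated value.

Next the leaving bond. It starts from a C5-Br3 distance of 2.02 Å at the reactant end of the path. At the saddle point I find a C5-Br3 distance of 2.46 Å at the transition state. The forecast of 2.32 Å for C5-Br3 is 0.14 Å shorter than the calculated value and counts as a hit.

Is the axis straight? The three atoms make an angle F2-C5-Br3 of 163° at the transition state.

How far has each bond come? I need a convention for that: charges are IAO charges and bond orders are Wiberg bond orders in the IAO basis, at B3LYP-D3(BJ)/ma-def2-SVP (with p functions on hydrogen). By that measure F2-C5 stands at 24% of its change in bond order at the transition state. On the other side, C5-Br3 stands at 46% of its change in bond order. Over both, on average the two forming and breaking bonds stand at 35% of their change in bond order. As to where the saddle point lies on the path, the blind forecast that the transition state would be early holds: the transition state is early.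

Where does the charge go? F2 carries -1.00 e on F2 at the reactant end of the path and then -0.84 e on F2 at the transition state. Br3 carries -0.16 e on Br3 at the reactant end of the path and then -0.59 e on Br3 at the transition state.

Now energy, and again a convention comes before any value: energies are given in electronic energy at ωB97M-V/def2-TZVP//B3LYP-D3(BJ)/ma-def2-SVP (with p functions on hydrogen) in a conductor-like polarizable continuum model of acetonitrile, unless something else is named, and a barrier is counted from the separated molecules; the geometries were optimised in that medium too. I take the two sides of the equation to begin with. The exchange of halides comes with a reaction energy of -30.0 kcal/mol in electronic energy between the separate, relaxed molecules of the two sides at ωB97M-V/def2-TZVP//B3LYP-D3(BJ)/ma-def2-SVP (with p functions on hydrogen) in a conductor-like polarizable continuum model of acetonitrile.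

What does the climb consist of? Split between the partners, the 0.0 kcal/mol of electronic energy to distort partner A, the 10.7 kcal/mol of electronic energy to distort partner B and the electronic interaction energy of -3.9 kcal/mol between them add up to the barrier of 6.8 kcal/mol in electronic energy above the separated molecules at B3LYP-D3(BJ)/ma-def2-SVP (with p functions on hydrogen) in a conductor-like polarizable continuum model of acetonitrile.

That leaves the height itself at the reference level. The computed saddle point stands for a 4.9 kcal/mol barrier in electronic energy above the separated molecules at ωB97M-V/def2-TZVP//B3LYP-D3(BJ)/ma-def2-SVP (with p functions on hydrogen) in a conductor-like polarizable continuum model of acetonitrile. For the height, the blind forecast of 12.0 kcal/mol for the barrier in electronic energy above the separated molecules at ωB97M-V/def2-TZVP//B3LYP-D3(BJ)/ma-def2-SVP (with p functions on hydrogen) in a conductor-like polarizable continuum model of acetonitrile lies 7.1 kcal/mol over the calculated value.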